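Two bonds have to be made in `CC[CH:5]=[N+:6]=[N-:9].c1coc(C[C:1]#[CH:7])n1>>CC[C@H:5]1[N:6]=[N:9][C:1](Cc2ncco2)=[CH:7]1`: C5-C7 and N9-C1. No bond is drawn as breaking. C5-N6 drops to a single bond, and C7-C1, a triple bond in the alkyne, is a double bond in the product. The step drawn here, read from left to right, is a 1,3-dipolar cycloaddition of a diazo compound to an alkyne. On the left, C5 carries a hydrogen and an ethyl group and is doubly bonded to N6, which bears a positive formal charge; the terminal N9 bears a negative one. In the partner, C7 is the terminal carbon with its hydrogen, and C1 carries a methylene group that links it to a ring of five atoms holding one oxygen and one nitrogen. C5 and N9 are the ends of the chain C5, N6, N9; they take up C7 and C1, so a new ring closes. The product is a neutral ring of five atoms, C5, N6, N9, C1 and C7, with the ethyl group on C5 and the methylene group on C1. At the saddle point the reacting atoms form a ring of five atoms.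

The saddle point and the minima on both sides were optimised at B3LYP-D3(BJ)/def2-SVP in gas phase. How high is the barrier to this ring at the level of the optimisation? What do other levels give for the same saddle point, and how far do those numbers differ from the first? Unless something else is named, barriers are counted from the complex of the two partners and given in electronic energy, in the gas phase, at B3LYP-D3(BJ)/def2-SVP. The calculation assigns the step a barrier of 14.0 kcal/mol above the complex of the two partners, in electronic energy at B3LYP-D3(BJ)/def2-SVP in the gas phase. Two further levels are single points on these structures: B3LYP-D3(BJ)/6-31G(d), which shares its functional with the level of the optimisation and has another basis set, and M06-2X/def2-TZVP, which has another functional and another basis set. The first of these two assigns the step a barrier of 12.6 kcal/mol above the complex of the two partners, in electronic energy at B3LYP-D3(BJ)/6-31G(d)//B3LYP-D3(BJ)/def2-SVP in the gas phase. The second assigns it a barrier of 17.6 kcal/mol above the complex of the two partners, in electronic energy at M06-2X/def2-TZVP//B3LYP-D3(BJ)/def2-SVP in the gas phase.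

Now the energy of the whole step, from the two partners in their complex to the closed ring. In the same order of levels, the step carries a -54.2 kcal/mol reaction energy between the minima at the two ends of the path, in electronic energy at B3LYP-D3(BJ)/def2-SVP in the gas phase. Next comes a -57.9 kcal/mol reaction energy between the minima at the two ends of the path, in electronic energy at B3LYP-D3(BJ)/6-31G(d)//B3LYP-D3(BJ)/def2-SVP in the gas phase. The last entry for the ring is a -52.7 kcal/mol reaction energy between the minima at the two ends of the path, in electronic energy at M06-2X/def2-TZVP//B3LYP-D3(BJ)/def2-SVP in the gas phase.

How large is each shift in the barrier against the level of the optimisation? From B3LYP-D3(BJ)/def2-SVP to B3LYP-D3(BJ)/6-31G(d)//B3LYP-D3(BJ)/def2-SVP the barrier, counted from the complex of the two partners, falls by 1.4 kcal/mol; both barriers are in electronic energy in the gas phase. For the remaining single point, from B3LYP-D3(BJ)/def2-SVP to M06-2X/def2-TZVP//B3LYP-D3(BJ)/def2-SVP the barrier, counted from the complex of the two partners, rises by 3.6 kcal/mol; both barriers are in electronic energy in the gas phase.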